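The question is how far along its path the saddle point of this step lies, how that goes with the reaction energy, and where this step stands among its like.

At the reactant end of the path, before any bond has started to change, two molecules are present, and the whole change is drawn as `C=CC[N+:8](=[CH2:9])[O-:3].C/[CH:6]=[CH:1]/C(F)(F)F>>C=CC[N:8]1[CH2:9][C@H:6](C)[C@@H:1](C(F)(F)F)[O:3]1`. As drawn, from left to right, this step is a 1,3-dipolar cycloaddition of a nitrone to an alkene.

The nitrone is `C=CC[N+:8](=[CH2:9])[O-:3]`. Its three reacting atoms run in a chain: the methylene end C9, the nitrogen N8 and the oxygen O3. C9 is doubly bonded to N8 and bears two hydrogens. N8 carries the formal positive charge and also bears an allyl group, whose carbon-carbon double bond stands unchanged in the product and lies outside the reacting atoms. O3 is bonded to N8 alone and carries the formal negative charge. The alkene is `C/[CH:6]=[CH:1]/C(F)(F)F`. Its double bond joins C6 and C1, each of which bears one hydrogen. C6 bears a methyl group and C1 a trifluoromethyl group, and the two groups are drawn trans across the double bond.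

Now the bonds. C9-C6 forms between the methylene end of the nitrone and the methyl-bearing carbon of the alkene. O3-C1 forms between the oxygen and the carbon that bears the trifluoromethyl group. C9-N8 drops to a single bond. C6-C1 drops to a single bond. N8-O3 is drawn as a single bond on both sides of the reaction. The product carries no formal charges: those on N8 and O3 are gone.

In the product, N8, C9, C6, C1 and O3 make up a ring of five atoms. N8 is bonded to C9 and O3 and keeps the allyl group outside the ring. C6 is bonded to C9 and bears the methyl group. C1 is bonded to O3 and bears the trifluoromethyl group. C6 and C1 are adjacent and are both drawn as stereocentres. The transition state is endo, and its reacting atoms form a ring of five atoms. Endo and exo go by the alkene's methyl group here, and not by its trifluoromethyl group.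

Energies are electronic, at B3LYP-D3(BJ)/def2-SVP in the gas phase, counted from the complex of the two partners; how far a bond has come means the share made of its change in Wiberg bond order between the path's two ends. This step's barrier is 11.9 kcal/mol and its reaction energy -24.6 kcal/mol. The saddle point has C9-C6 at 2.11 Å (bond order 0.43) and O3-C1 at 2.13 Å (bond order 0.34). 39%: so far, on the mean, the two forming bonds have come at the saddle point; over 415 steps of the class, computed alike, the median is 39%, and the middle eight tenths run from 30% to 42%: this step lies inside that span. These steps split at their median reaction energy, -20.9 kcal/mol: the more downhill half has its saddle points at a median of 37%, the other half at 41%: in this class the bonds have come less far at the saddle points of the more downhill steps; this step is of the more downhill half. Three classes computed alike, in the order of their median reaction energies, each with that median and with the median of how far the bonds have come at its saddle points: 46 steps of the kind a 1,3-dipolar cycloaddition of a nitrile ylide to an alkyne: -91.5 kcal/mol, 16%; this step's own class, 415 steps: -20.9 kcal/mol, 39%; 509 steps of the kind a Cope rearrangement: -2.0 kcal/mol, 49%. On a next step of this step's class allow for 9 points to either side of the class's median: eight of ten or more of its steps lie within that; less far the more downhill that next step is.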